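`[C-:8]#[O+:2].C=[C:4](C(=O)O)[NH:7]C`

Both reactions bring carbon monoxide, `[C-]#[O+]`, to an enamine that carries a carboxylic acid group on the alkene carbon C4. Written out for the hydrogen member, the reaction is `[C-:8]#[O+:2].C=[C:4](C(=O)O)[NH:7]C>>C=[C:4](C(=O)O)[C:8](=[O:2])[NH:7]C`. As drawn, the carbon of carbon monoxide, C8, is found in the product between C4 and N7. C8-C4 forms, N7-C8 forms, and N7-C4 breaks. O2 is bonded to C8 on both sides of the equation and stands outside the three-membered ring that C4, N7 and C8 make at the transition state.

The single change sits on N7, an atom that gains one bond and gives up another. In the hydrogen member, `C=[C:4]([NH:7]C)C(=O)O`, N7 bears a methyl group and a hydrogen. In the amino member, `C=[C:4](C(=O)O)[N:7](C)N`, the hydrogen is replaced by an amino group, and N7 then has a second nitrogen as direct neighbour. The methyl group, the terminal methylene and the acid group are common to both partners.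

From the structures alone, the forecaster reasoned that N7 must serve both as the group leaving C4 and as the nucleophile that takes hold of C8. The forecaster argued that repulsion between the lone pairs of the two adjacent nitrogens would raise the lone pair on N7 in energy, and that this should make the attack on C8 easier. It reasoned further that the amino group would draw density away from N7 inductively, so that N7 should donate less into the double bond and N7-C4 should be weaker in the reactant. The forecaster judged the opposing influences around N7 to be of less weight than this electronic gain. It therefore expected the amino member to have the lower barrier, with a gap to go with it.

A convention is needed before any energy is quoted: unless something else is named, an energy here is an electronic energy at B3LYP-D3/TZVP in the gas phase, and a barrier is counted from the separate reactants, each as the data set optimised it on its own. The energies are the RGD1 data set's own, at B3LYP-D3/TZVP; the set assigned each saddle point to its reaction with a trained classifier and reports no path followed from any of them at a DFT level; bond orders and charges are ours, at B3LYP-D3(BJ)/def2-SVP on the data set's geometries. On which member comes out below the other, the blind forecast that the amino member would have the lower barrier holds: the barrier in electronic energy at B3LYP-D3/TZVP in the gas phase (above the separate reactants, each as the data set optimised it on its own) for the amino member, 73.8 kcal/mol, is lower than that for the hydrogen member, 80.0 kcal/mol. As for the size of the difference, the blind forecast of 3.0 kcal/mol for the gap by which the amino member would lie below the other, both barriers taken in electronic energy at B3LYP-D3/TZVP in the gas phase (above the separate reactants, each as the data set optimised it on its own), came out 3.2 kcal/mol too small. Stated from one member to the other, the barrier in electronic energy at B3LYP-D3/TZVP in the gas phase (above the separate reactants, each as the data set optimised it on its own) of the amino member lies 6.2 kcal/mol below that of the hydrogen member.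

The next matter is the transition state of each member, and here a definition comes before anything else: by bond order is meant the Wiberg bond order in the IAO basis, at B3LYP-D3(BJ)/def2-SVP on the data set's geometries. For the three forming and breaking bonds of the ring, the calculation finds that the two members are about the same in the mean share of their change in bond order that the three forming and breaking bonds have made, the share of its change in bond order that C8-C4 has made, the share of its change in bond order that N7-C8 has made, the share of its change in bond order that N7-C4 has made and the synchronicity, all at the transition state. On its position between the two sides, the transition state is central in both members. There remains the energy of the step as a whole, where the reaction energy in electronic energy at B3LYP-D3/TZVP in the gas phase (between the molecules of the two sides, each as the data set optimised it on its own) for the hydrogen member, -22.2 kcal/mol, and that for the amino member, -21.8 kcal/mol, are about the same.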